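`N#CC[C:4](CC#N)=[S+:2][O-:7].N#C[C:8]#[C:3]C#N`

Look at what sits on the reacting atoms. C4 carries two cyanomethyl groups and is doubly bonded to S2, which bears a positive charge. O7 sits on S2 and bears the negative charge. In the other partner, C3 and C8 are joined by a triple bond, and each of them carries a cyano group. Here is the reaction as drawn: `N#CC[C:4](CC#N)=[S+:2][O-:7].N#C[C:8]#[C:3]C#N>>N#CC[C:4]1(CC#N)[S:2][O:7][C:3](C#N)=[C:8]1C#N`.

As drawn, from left to right, this step is a 1,3-dipolar cycloaddition of a sulfine (a thiocarbonyl oxide) to an alkyne.

Which bonds must change? C4-C8 and O7-C3 are new bonds, C8-C3 drops to a double bond, and C4-S2 drops to a single bond. The reacting atoms form a ring of five atoms at the transition state.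

What would you expect for the barrier? The forecaster reasoned that the two cyano groups of the alkyne should draw on the filled orbital of the sulfine. It reasoned that the two cyanomethyl groups should make the sulfine a weaker partner. The forecaster thought the linear alkyne would be easy to approach and the sulfine would need only a slight bend. It reasoned that a strong orbital match should keep the transition state early.

And the reaction energy? The forecaster reasoned that two new bonds should outweigh the pi bonds lost in the alkyne and the sulfine. It expected the discharge of the sulfine's charges to help as well. It expected the weak sulfur-oxygen bond of the product to cost part of that gain.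

Before any energy, one convention: energies are given in electronic energy at ωB97M-V/def2-TZVP//B3LYP-D3(BJ)/def2-SVP in the gas phase, unless something else is named, and a barrier is counted from the separated molecules. For this saddle point the calculation finds a 20.7 kcal/mol barrier in electronic energy above the separated molecules at ωB97M-V/def2-TZVP//B3LYP-D3(BJ)/def2-SVP in the gas phase. The blind forecast of 14.0 kcal/mol for the barrier in electronic energy above the separated molecules at ωB97M-V/def2-TZVP//B3LYP-D3(BJ)/def2-SVP in the gas phase was 6.7 kcal/mol too low.

Now change the kind of energy. What does zero-point energy do? With it you have a 21.0 kcal/mol barrier in electronic energy with zero-point energy above the separated molecules at ωB97M-V/def2-TZVP//B3LYP-D3(BJ)/def2-SVP in the gas phase. Turn to enthalpy and you read a 20.5 kcal/mol barrier in enthalpy above the separated molecules at ωB97M-V/def2-TZVP//B3LYP-D3(BJ)/def2-SVP in the gas phase. Free energy comes next, and there the calculation reports a 32.8 kcal/mol barrier in free energy (harmonic, 1 atm) above the separated molecules at ωB97M-V/def2-TZVP//B3LYP-D3(BJ)/def2-SVP in the gas phase.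

What is the treatment of low modes after Grimme? Each vibration's entropy is placed between that of a harmonic oscillator and that of a free rotor, the softer the vibration the closer to the rotor, while zero-point energy and enthalpy stay harmonic. Treated that way, the saddle point shows a 33.2 kcal/mol barrier in free energy (low modes after Grimme, 1 atm) above the separated molecules at ωB97M-V/def2-TZVP//B3LYP-D3(BJ)/def2-SVP in the gas phase. Change the standard state and the harmonic treatment gives a 30.9 kcal/mol barrier in free energy (harmonic, 1 M) above the separated molecules at ωB97M-V/def2-TZVP//B3LYP-D3(BJ)/def2-SVP in the gas phase. With Grimme's treatment of the low modes again, you arrive at a 31.3 kcal/mol barrier in free energy (low modes after Grimme, 1 M) above the separated molecules at ωB97M-V/def2-TZVP//B3LYP-D3(BJ)/def2-SVP in the gas phase.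

What about the level of theory? Keeping the structures of the saddle point and of the minima on both sides as B3LYP-D3(BJ)/def2-SVP gave them, the barrier in electronic energy above the separated molecules in the gas phase is 11.4 kcal/mol at B3LYP-D3(BJ)/def2-SVP, 21.5 kcal/mol at M06-2X/def2-TZVP, 10.6 kcal/mol at PBE0-D3(BJ)/def2-SVP, 16.5 kcal/mol at ωB97X-D/def2-SVP and 20.7 kcal/mol at ωB97M-V/def2-TZVP. Take the shifts one at a time, starting from the level of the geometries. Set against B3LYP-D3(BJ)/def2-SVP, M06-2X/def2-TZVP//B3LYP-D3(BJ)/def2-SVP raises the barrier, counted from the separated molecules, by 10.1 kcal/mol, both in electronic energy in the gas phase. Next in line, set against B3LYP-D3(BJ)/def2-SVP, ωB97X-D/def2-SVP//B3LYP-D3(BJ)/def2-SVP raises the barrier, counted from the separated molecules, by 5.1 kcal/mol, both in electronic energy in the gas phase. Finally, set against B3LYP-D3(BJ)/def2-SVP, PBE0-D3(BJ)/def2-SVP//B3LYP-D3(BJ)/def2-SVP moves the barrier, counted from the separated molecules, by 0.7 kcal/mol, which counts as about the same, both in electronic energy in the gas phase.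

Where does the step lead? The step shows a -48.3 kcal/mol reaction energy in electronic energy between the minima at the two ends of the path at ωB97M-V/def2-TZVP//B3LYP-D3(BJ)/def2-SVP in the gas phase. It also shows a -51.0 kcal/mol reaction energy in electronic energy between the minima at the two ends of the path at B3LYP-D3(BJ)/def2-SVP in the gas phase. The molecules show a -51.8 kcal/mol reaction energy in electronic energy between the separate, relaxed molecules of the two sides at ωB97M-V/def2-TZVP//B3LYP-D3(BJ)/def2-SVP in the gas phase. The blind forecast of -38.0 kcal/mol for the reaction energy in electronic energy between the separate, relaxed molecules of the two sides at ωB97M-V/def2-TZVP//B3LYP-D3(BJ)/def2-SVP in the gas phase was 13.8 kcal/mol too high.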